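`C[CH:1]=[O:2].C#[C:5][N:6](C)C`

On one side stands acetaldehyde: its carbonyl carbon C1 carries a methyl group and a hydrogen, and its double bond runs to the oxygen O2, which carries nothing else. On the other side stands a terminal alkyne: the inner alkyne carbon C5 is joined to the nitrogen N6, N6 carries two methyl groups, and the outer alkyne carbon carries a hydrogen. The step as drawn is `C[CH:1]=[O:2].C#[C:5][N:6](C)C>>C#[C:5][O:2][CH:1](C)[N:6](C)C`. By its class are meant the steps of two public data sets, computed anew, that share its pattern of bonds formed, broken and changed in order between the same elements.

Two bonds form in this step and one breaks. The N6-C5 bond breaks, which takes the nitrogen off the alkyne. N6-C1 is a new bond, and it puts the nitrogen with its two methyl groups on the old carbonyl carbon. C5-O2 is the other new bond, and it joins the oxygen to the alkyne carbon that has given up its nitrogen. The C1-O2 bond drops to a single bond, and those two atoms stay joined. The bonds to the methyl groups, the hydrogen on C1 and the outer alkyne carbon are untouched, and the carbon-carbon triple bond stands on both sides of the arrow. C1, O2, C5 and N6 are the reacting atoms, and at the saddle point they form a ring of four atoms. In the product, C1 bears four different groups: a hydrogen, a methyl group, O2 and N6. O2 now links C1 to the alkyne.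

Counted from the separated molecules: electronic energies, gas phase, geometries from B3LYP-D3(BJ)/def2-SVP throughout. From M06-2X/def2-TZVP to ωB97M-V/def2-TZVP this step's barrier goes from 41.0 kcal/mol to 40.4 kcal/mol: by -0.6 kcal/mol. In its class, 121 steps computed alike, the same change comes to -1.0 kcal/mol in the median and to between -2.4 kcal/mol and -0.1 kcal/mol in eight of ten: this step lies inside that span. A next step of this class computed alike: its barrier at M06-2X/def2-TZVP plus the class's median, give or take 1.4 kcal/mol, is what to expect at ωB97M-V/def2-TZVP: it held in eight of ten or more of these steps. For this step too the sum came within the allowance: 40.0 kcal/mol, 0.4 kcal/mol from its barrier at ωB97M-V/def2-TZVP; taken as it is, the barrier at M06-2X/def2-TZVP misses that at ωB97M-V/def2-TZVP by 0.6 kcal/mol; this step is itself among the 121 steps counted.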